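`CCC[C:2]#[N+:5][S-:6].C/[N:9]=[CH:3]/CC(F)(F)F`

I begin with what stays put. Both reactions use the same partner, `C/[N:9]=[CH:3]/CC(F)(F)F`. Both use the same three-atom chain, C2, N5 and S6. Both end in a product with a five-membered ring. Here is the propyl case as drawn: `CCC[C:2]#[N+:5][S-:6].C/[N:9]=[CH:3]/CC(F)(F)F>>CCC[C:2]1=[N:5][S:6][C@@H:3](CC(F)(F)F)[N:9]1C`. Two bonds form, C2-N9 and S6-C3. The double bond N9-C3 drops to a single bond, and the triple bond C2-N5 drops to a double bond.

One thing changes, the group on C2. In one member it is propyl, a plain chain of three carbons: `CCC[C:2]#[N+:5][S-:6]`. In the other it is 1,3-dioxolan-2-yl: `[S-:6][N+:5]#[C:2]C1OCCO1`. There, the ring carbon bound to C2 carries two oxygens. So the change sits directly on an atom that gains a bond. S6 stands at the other end of the chain from C2.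

I have three questions. What happens to the barrier? What happens at C2-N9, the new bond on the carbon bearing the group? What happens at S6-C3, the new bond at the other end?

The barrier comes now, and it needs an energy. Here the level is ωB97M-V/def2-TZVP//B3LYP-D3(BJ)/def2-SVP in the gas phase, energies are told in electronic energy and a barrier is measured from the separated molecules, save where something else is named. In the calculation, going from the propyl member to the 1,3-dioxolan-2-yl member lowers the barrier in electronic energy above the separated molecules at ωB97M-V/def2-TZVP//B3LYP-D3(BJ)/def2-SVP in the gas phase by 5.2 kcal/mol, from 3.4 kcal/mol to -1.8 kcal/mol.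

Now I look inside each transition state. Charges are IAO charges and bond orders are Wiberg bond orders in the IAO basis, at B3LYP-D3(BJ)/def2-SVP. The group stands on C2. The bond to ask about is C2-N9. The two members are about the same in the C2-N9 distance, the charge on S6, the charge on N9 and the charge on C3, all at the transition state. I accept that and move on.

Then S6-C3, at the other end of the chain. S6-C3 at the transition state of the propyl member, 2.78 Å, is shorter than that bond at the transition state of the 1,3-dioxolan-2-yl member, 2.98 Å.

I go back to the carbon that carries the group. The charge on C2 at the transition state of the propyl member, 0.17 e, is more positive than that at the transition state of the 1,3-dioxolan-2-yl member, 0.13 e.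

Where do the two saddle points stand on the path? The transition state is early in both members.

Where does the step end? The calculation finds that the reaction energy in electronic energy between the separate, relaxed molecules of the two sides at ωB97M-V/def2-TZVP//B3LYP-D3(BJ)/def2-SVP in the gas phase for the propyl member, -44.9 kcal/mol, is higher than that for the 1,3-dioxolan-2-yl member, -49.9 kcal/mol.

One look at the geometry's own level remains. In the computed energies, the barrier in electronic energy above the separated molecules at B3LYP-D3(BJ)/def2-SVP in the gas phase for the propyl member, -2.1 kcal/mol, is higher than that for the 1,3-dioxolan-2-yl member, -8.0 kcal/mol.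

How does the S6-C3 distance at the transition state go with the barrier in this pair?

In this pair the lower barrier in electronic energy above the separated molecules at ωB97M-V/def2-TZVP//B3LYP-D3(BJ)/def2-SVP in the gas phase goes with the longer S6-C3 distance at the transition state.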